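What has to happen in `C[C:7](F)=[C:4]=O.C[C:6](F)=[C:3]=O>>C[C@:7]1(F)[C:4](=O)[C@@:6](C)(F)[C:3]1=O`, and how high is the barrier of that step?

Two bonds have to be made, C7-C3 and C4-C6. C7-C4 drops to a single bond, and C6-C3 drops to a single bond. The step drawn here, read from left to right, is a [2+2] cycloaddition of two ketenes to a cyclobutane-1,3-dione.

The two molecules are the same compound, drawn twice. Each has two cumulated double bonds, running from a substituted carbon through a carbonyl carbon to oxygen. In one partner, C7 is the substituted end, bearing a methyl group and a fluorine, and C4 stands between C7 and the oxygen. In the other partner, C6 bears a methyl group and a fluorine, and C3 stands between C6 and the oxygen. Each molecule brings one carbon-carbon double bond to the step.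

The pairing runs head to tail: the substituted carbon C7 of one molecule joins the carbonyl carbon C3 of the other, and the carbonyl carbon C4 joins the substituted carbon C6. No bond breaks outright, as C7-C4 and C6-C3 both remain as bonds of the product. Neither carbon-oxygen double bond is among the bonds that change.

What is new in the product is a ring of four carbons, running C7, C4, C6, C3 and back to C7. C7 and C6 each now bear a methyl group, a fluorine and two ring carbons, and C4 and C3 each bear a carbonyl oxygen between two ring carbons.

Counted from the complex of the two partners: electronic energies, gas phase, geometries from B3LYP-D3(BJ)/def2-SVP throughout. At B3LYP-D3(BJ)/def2-SVP the saddle point lies 1.0 kcal/mol below the separated molecules and above the complex to which they first bind, 6.0 kcal/mol below them: the barriers here count from that complex. The depth of the complex is no sharp number here: in a double-zeta basis close partners borrow each other's basis functions, and that lowers both the complex and the transition state by a few kcal/mol against the separated molecules. The barrier of this step: 5.0 kcal/mol at B3LYP-D3(BJ)/def2-SVP; 7.9 kcal/mol at ωB97M-V/def2-TZVP; the move, +2.9 kcal/mol. Over 102 steps of the class, computed alike, that change has a median of +2.5 kcal/mol; its middle eight tenths run from +1.8 kcal/mol to +3.6 kcal/mol: this step lies inside that span. For a next step of this class computed alike: add the class's median to the barrier at B3LYP-D3(BJ)/def2-SVP and allow for 1.1 kcal/mol: in eight of ten or more of these steps the sum lay that near the barrier at ωB97M-V/def2-TZVP. This step's own sum, 7.5 kcal/mol, misses its barrier at ωB97M-V/def2-TZVP by 0.4 kcal/mol: within the allowance; with nothing added the two barriers lie 2.9 kcal/mol apart; this step is one of the 102 steps counted.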